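Student: What happens to the bonds of this ester on the way to an acid and an alkene?

Tutor: Start with the ring of six atoms in which the bonds change, shown with its heavy atoms labelled in the reaction as drawn: `C[CH2:7][C@@H:6](C(F)(F)F)[O:1][C:9](C)=[O:3]>>C/[CH:7]=[CH:6]\C(F)(F)F.C[C:9](=[O:1])[OH:3]`. Go round that ring: H7, C7, C6, O1, C9, O3, and back to H7. Five of its links are drawn in the reactant, and H7-O3 is the new bond.

As drawn, from left to right, this step is an ester pyrolysis (syn elimination of an acid from a carboxylic or carbonic ester).

Now read the reactant, `C[CH2:7][C@H:6]([O:1][C:9](C)=[O:3])C(F)(F)F`, atom by atom. C6 carries the trifluoromethyl group and the ester oxygen O1. Its neighbour C7 is a methylene carbon that bears a methyl group and H7. O1 is joined to C9, and C9 carries a methyl group and the doubly bonded O3. On the other side stand `C/[CH:7]=[CH:6]\C(F)(F)F`, with a double bond between C7 and C6, and `C[C:9](=[O:1])[OH:3]`, where O1 is the doubly bonded oxygen on C9 and O3 bears the former H7.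

From those drawings you can list the changes. H7-O3 forms, H7-C7 breaks, and C6-O1 breaks. C7-C6 rises to a double bond. O1-C9 rises to a double bond, and C9-O3 drops to a single bond.

To follow these bonds along the path, we need two conventions. Bond orders are Wiberg bond orders in the IAO basis. What follows is electronic energy at B3LYP-D3(BJ)/def2-SVP in the gas phase wherever nothing else is named, with each barrier counted from the minimum at the reactant end of the path.

Look at where H7 stands between C7 and O3, and at the distance from C6 to O1. At 28% of the stretch of the path in which the bonds change the electronic energy at B3LYP-D3(BJ)/def2-SVP in the gas phase is 35.7 kcal/mol above the minimum at the reactant end of the path, with H7-O3 at 1.66 Å (bond order 0.08), H7-C7 at 1.10 Å (0.81), C6-O1 at 1.76 Å (0.75).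

Where does the transition state lie? The transition state comes at 56% of the stretch of the path in which the bonds change.

How high is the barrier there? The climb comes out as a 51.1 kcal/mol barrier in electronic energy above the minimum at the reactant end of the path at B3LYP-D3(BJ)/def2-SVP in the gas phase. Beside it stands a 55.6 kcal/mol barrier in electronic energy above the minimum at the reactant end of the path at ωB97M-V/def2-TZVP//B3LYP-D3(BJ)/def2-SVP in the gas phase.

How far have the forming and breaking bonds moved at that point? The three forming and breaking bonds have made 54% of their change in bond order at the transition state, on average: by that measure (under 40% early, over 60% late) it is central; where it lies on the way, in per cent of the stretch, is another measure. Along the path the bonds change in one stage.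

Then look once more at H7 between C7 and O3, and at C6-O1. At 97% of the stretch of the path in which the bonds change the electronic energy at B3LYP-D3(BJ)/def2-SVP in the gas phase is 31.5 kcal/mol above the minimum at the reactant end of the path, with H7-O3 at 0.98 Å (bond order 0.77), H7-C7 at 1.86 Å (0.06), C6-O1 at 2.22 Å (0.07). The point at 97% of that stretch is not the path's end: its energy stands 18.7 kcal/mol above the minimum at the product end of the path. The step carries a 12.8 kcal/mol reaction energy in electronic energy between the minima at the two ends of the path at B3LYP-D3(BJ)/def2-SVP in the gas phase.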